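`CCO[C@]1(C)C[C@H:8]2[CH:7]=[N:4][C@:9]1(C)[N:3]=[N:2]2>>CCO[C@]1(C)C[CH:8]=[CH:7][N:4]=[C:9]1C.[N:2]#[N:3]`

`CC1(C)C[C@H:8]2[CH:7]=[N:4][C@:9]1(C)[N:3]=[N:2]2>>CC1(C)C[CH:8]=[CH:7][N:4]=[C:9]1C.[N:2]#[N:3]`

One class holds both reactions shown: taken from left to right as drawn, either one is a retro-Diels-Alder loss of dinitrogen from the bridged adduct of an azine and an alkene or allene.

In both the ethoxy member and the methyl member, the left-hand side is one bridged molecule with C8 and C9 as bridgeheads, C8 bearing a hydrogen and C9 a methyl group. Three bridges of two atoms each join them: N2 and N3, double-bonded to each other; C7 and N4, also double-bonded; and a methylene carbon on C8 with a quaternary carbon on C9. The right-hand side of each reaction is two molecules: dinitrogen, made of N2 and N3, and a six-membered ring of C9, N4, C7, C8, the methylene carbon and the quaternary carbon. Two bonds break, C9-N3 and N2-C8. N3-N2 rises to a triple bond, C9-N4 and C8-C7 each rise to a double bond, and C7-N4 drops to a single bond. The changed group sits on the quaternary carbon, beside a methyl group common to both: an ethoxy group, bonded through its oxygen, in the ethoxy member, and a second methyl group in the methyl member. On both sides that carbon is bonded to C9, an atom whose bonds change, and the methylene carbon stands between it and C8.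

The structures of reactants and products were optimised once, at B3LYP-D3(BJ)/def2-SVP, and their harmonic frequencies come from that level too; a reaction energy is, for both members, the difference between the separate, relaxed molecules of the two sides, left-hand side subtracted from right-hand side; what is compared throughout is the reaction energy at B3LYP-D3(BJ)/def2-SVP in the gas phase; reaction energies are ranked with their signs, the more negative being the lower, and not ranked at 1.0 kcal/mol or less apart; the conditions behind a free energy are an ideal gas at 1 atm for each molecule, and 298.15 K; where one molecule becomes two, vibration is traded for the free motion of a further molecule, and the entropy so gained puts the reaction energy in free energy below the electronic one.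

The reaction energies in electronic energy are -32.6 kcal/mol (the ethoxy member) and -31.9 kcal/mol (the methyl member); with a difference of 0.7 kcal/mol no lower member is named.

In free energy, -48.4 kcal/mol is computed as the reaction energy of the ethoxy member, -47.1 kcal/mol as that of the methyl member; the two differ by 1.3 kcal/mol, with the ethoxy member the lower.

On paper, the methyl member's reaction forwards and the ethoxy member's backwards add up to an exchange, whose energy is the methyl member's reaction energy less the ethoxy member's.

On going from electronic energy to free energy the reaction energy of the ethoxy member shifts by -15.8 kcal/mol, the one of the methyl member by -15.2 kcal/mol; the difference was +0.7 kcal/mol and becomes +1.3 kcal/mol: a change of 0.6 kcal/mol.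

From 385 reactions of this class 416 pairs were formed and counted: a pair's difference changes by a median of 0.2 kcal/mol, against 15.3 kcal/mol for a reaction energy alone, both as sizes; in eight pairs out of ten the change is 0.4 kcal/mol or less; a lower member can be named in electronic energy in 191 pairs: in free energy the same member is lower in 174, the other in none, and the call is too close in 17; this pair is one of the pairs counted for the class.

Looking ahead to the next pair of this class, estimate the difference in free energy by the one in electronic energy; eight times out of ten the two lie within 0.4 kcal/mol; of the 191 ranked pairs the ranking survives in 174; for a single reaction energy the median shift is 15.3 kcal/mol: at least twice a difference's 0.2 kcal/mol; the accuracy of the harmonic treatment is not what these counts test.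

The rule, applied to this pair, misses by 0.6 kcal/mol, outside the 0.4 kcal/mol allowed; the call is too close in electronic energy; in free energy the lower reaction energy belongs to the ethoxy member.

How often such an estimate holds was counted on some computed cases of the class; for further cases it may hold less often.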